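Question: how high is the barrier for the addition of `[cH:4]1[cH:5][cH:2]o[cH:1]1` to `C/[CH:3]=[CH:8]/C=[O+]\[B-](F)(F)F`, and what does the transition state look like?

The forecaster thought at once of a cycloaddition in which the five-membered ring would act as the diene. The forecaster reasoned that the boron group on the carbonyl oxygen should pull electron density through the conjugated chain, so that the methyl-bearing alkene carbon would become the electrophilic end. The forecaster inferred that the bond to this carbon should form well ahead of the other one, which would be only weakly engaged at the saddle point. On the barrier, the forecaster argued that the ring should be reluctant to serve as a diene, and that the methyl group would raise the cost by donating electron density to the carbon under attack. The forecaster judged that these costs would be balanced against the activation by the boron group, and it expected an intermediate value for the enthalpy of activation. The forecaster assumed that the reaction would be exothermic, and that the second bond would have made very little progress at the saddle point. From these two points the forecaster concluded that the transition state should be early, with both new bonds expected to be still long.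

Now the structures as drawn. To fix the names, partner A is `[cH:4]1[cH:5][cH:2]o[cH:1]1`, which bears C1, C2, C4 and C5, and partner B is `C/[CH:3]=[CH:8]/C=[O+]\[B-](F)(F)F`, which bears C3 and C8. C1 and C2 are the two ring carbons next to the ring oxygen. C3 carries the methyl group, and C8 carries the carbon of the complexed carbonyl group. C1-C3 forms and C2-C8 forms. In the drawn product C5-C4 rises to a double bond, while C8-C3 drops to a single bond. The reacting atoms make up a ring of six atoms at the transition state, which is endo, with partner B s-trans and boron syn.

The geometry comes next. The optimised saddle point has C1-C3 at 1.80 Å at the transition state. For this bond, the forecast of 2.15 Å for C1-C3 was 0.35 Å too long. The other new bond appears as C2-C8 at 2.55 Å. The forecast of 2.85 Å for C2-C8 was 0.30 Å too long. At the far end the same two bonds are found as C1-C3 at 1.57 Å at the product end of the path and C2-C8 at 1.61 Å.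

How much bonding do these distances carry? A word on definitions: the bond orders are of Wiberg's kind, in the IAO basis and the charges are IAO charges, at B3LYP-D3(BJ)/def2-SVP. By that count, C1-C3 stands at 69% of its change in bond order at the transition state, and C2-C8 stands at 18% of its change in bond order. Over the pair, on average the two forming bonds stand at 44% of their change in bond order. As to the position of the saddle point along the path, the blind forecast that the transition state would be early does not hold: this is a central transition state. Electron density has moved between the molecules as well: partner A has given up 0.40 e of charge at the transition state.

The energies remain. The convention is this: what follows is enthalpy at ωB97M-V/def2-TZVP on geometries from B3LYP-D3(BJ)/def2-SVP in the gas phase wherever nothing else is named, with each barrier counted from the separated molecules. Between the two sides the calculation finds a reaction energy of -5.3 kcal/mol in enthalpy between the separate, relaxed molecules of the two sides at ωB97M-V/def2-TZVP//B3LYP-D3(BJ)/def2-SVP in the gas phase. Reaching the saddle point geometry costs 20.2 kcal/mol of electronic energy to distort partner A into its transition-state shape at B3LYP-D3(BJ)/def2-SVP in the gas phase. The other molecule needs 24.0 kcal/mol of electronic energy to distort partner B into its transition-state shape at B3LYP-D3(BJ)/def2-SVP in the gas phase. Against these stands an electronic interaction energy of -37.4 kcal/mol between the two distorted partners at the transition state at B3LYP-D3(BJ)/def2-SVP in the gas phase. On the geometry level alone the result is a barrier of 6.9 kcal/mol in electronic energy above the separated molecules at B3LYP-D3(BJ)/def2-SVP in the gas phase. The answer to the question asked is a barrier of 12.8 kcal/mol in enthalpy above the separated molecules at ωB97M-V/def2-TZVP//B3LYP-D3(BJ)/def2-SVP in the gas phase. On that quantity, the blind forecast of 13.0 kcal/mol for the barrier in enthalpy above the separated molecules at ωB97M-V/def2-TZVP//B3LYP-D3(BJ)/def2-SVP in the gas phase was 0.2 kcal/mol too high, which counts as a hit.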